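`Clc1ccccc1-c1ccc[n:9]c1.C[C:5](=[O:8])[O:7][OH:3]`

Notes to self on this peracid step. N9 is the ring nitrogen of a pyridine, and its two neighbours are ring carbons that each carry one hydrogen. One of those neighbours is joined to the ring carbon holding the aryl group, a phenyl ring with a chlorine on the carbon ortho to the link. In the other molecule, O3 carries H3 and is joined to O7, and O7 is joined to C5. C5 also carries a methyl group and O8, a carbonyl oxygen. The step as drawn is `Clc1ccccc1-c1ccc[n:9]c1.C[C:5](=[O:8])[O:7][OH:3]>>Clc1ccccc1-c1ccc[n+:9]([O-:3])c1.C[C:5]([OH:8])=[O:7]`.

As drawn, from left to right, this step is an oxidation of a pyridine at nitrogen to its N-oxide by a peracid.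

On the left stand the uncharged pyridine `Clc1ccccc1-c1ccc[n:9]c1` and the peracid `C[C:5](=[O:8])[O:7][OH:3]`, whose oxygen-oxygen single bond links O3 to the acyl part. On the right stand the oxidised pyridine `Clc1ccccc1-c1ccc[n+:9]([O-:3])c1` and acetic acid `C[C:5]([OH:8])=[O:7]`. O3 passes from O7 to N9: O3-O7 breaks and N9-O3 forms. H3 passes from O3 to O8: O3-H3 breaks and H3-O8 forms. In the product, N9 has three neighbours, two ring carbons and O3, and it carries a formal plus charge. O3 is bonded to N9 alone and carries a formal minus charge, and the two charges sit on adjacent atoms. At C5 the two oxygens trade roles as drawn: O7-C5 rises to a double bond, and C5-O8 drops to a single bond. O7 is now the carbonyl oxygen of acetic acid, and O8, bearing H3, is its hydroxyl oxygen.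

The geometries come from B3LYP-D3(BJ)/def2-SVP and stay the same at both levels; each reaction energy is taken between the separate, relaxed molecules of the two sides; the comparison is of electronic energies in the gas phase.

The reaction energy of this step is -25.3 kcal/mol at B3LYP-D3(BJ)/def2-SVP, -21.4 kcal/mol at ωB97M-V/def2-TZVP: the reaction energy shifts by +3.9 kcal/mol.

In this class, with 58 steps counted, the shift has a median of +4.1 kcal/mol, eight of ten from +3.8 kcal/mol to +5.0 kcal/mol; this step, one of those counted, lies inside that span.

As to a further step of the class, add 4.1 kcal/mol to the value at B3LYP-D3(BJ)/def2-SVP, and the result estimates that step's reaction energy at ωB97M-V/def2-TZVP, allowing 0.9 kcal/mol, that span's farthest reach from its median; the margin tells how well the one level can stand in for the other in this class, not how accurate either is.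

Worked on this step, -25.3 kcal/mol plus 4.1 kcal/mol makes -21.2 kcal/mol; the value computed at ωB97M-V/def2-TZVP is -21.4 kcal/mol; the two values lie 0.2 kcal/mol apart, inside the margin.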